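In `CC(=O)[C:1]#[N+:6][S-:2].CS(=O)(=O)[C:7]#[N:8]>>CC(=O)[c:1]1[n:6][s:2][c:7](S(C)(=O)=O)[n:8]1` two bonds have to be made, C1-N8 and S2-C7. As drawn, from left to right, this step is a 1,3-dipolar cycloaddition of a nitrile sulfide to a cyano group. Partner A is `CC(=O)[C:1]#[N+:6][S-:2]`, which bears C1, S2 and N6, and partner B is `CS(=O)(=O)[C:7]#[N:8]`, which bears C7 and N8. In partner A, N6 links C1 to S2, and the acetyl group stands on C1. In partner B, the methylsulfonyl group stands on C7. C1-N6 and N8-C7 are drawn triple on the left and lie in the ring on the right. The product holds a five-membered ring, with the acetyl and methylsulfonyl groups attached to it.

That leaves several questions open. Is there an intermediate on the way? How far have the new bonds come at the saddle point? Which partner hands electrons to the other? What does it cost to bend each partner into shape? How high is the climb, and where does the step end?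

On the first question, the path runs in one stage. The saddle point, with a single imaginary frequency of 213i cm-1, has C1-N8 at 2.33 Å and S2-C7 at 2.44 Å at the transition state. The finished ring has C1-N8 measuring 1.38 Å at the product end of the path and S2-C7 measuring 1.74 Å.

How much bonding do those distances carry? Charges are IAO charges and bond orders are Wiberg bond orders in the IAO basis, at B3LYP-D3(BJ)/def2-SVP. The optimised structure has a C1-N8 bond order of 0.18 at the transition state and an S2-C7 bond order of 0.30. The two bonds drawn triple show a C1-N6 bond order of 2.25 and an N8-C7 bond order of 2.61. The two forming bonds have made 18% of their change in bond order on average, and the transition state is early.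

Now the electrons: which way does charge travel? Partner A has given up 0.22 e of charge at the transition state, and partner B has taken up 0.22 e of charge at the transition state. Turning to the frontier orbitals, the gap from the HOMO of partner B to the LUMO of partner A at B3LYP-D3(BJ)/def2-SVP, 6.5 eV, is larger than the gap from the HOMO of partner A to the LUMO of partner B at B3LYP-D3(BJ)/def2-SVP, 5.2 eV.

Next comes the cost of reaching this shape. Unless the sentence names something else, read every energy as electronic energy at ωB97M-V/def2-TZVP on geometries from B3LYP-D3(BJ)/def2-SVP in the gas phase and every barrier as measured from the complex of the two partners. For the bending itself, the electronic distortion energy of partner B at B3LYP-D3(BJ)/def2-SVP in the gas phase, 5.6 kcal/mol, is smaller than that of partner A, 10.8 kcal/mol. Against that cost stands an electronic interaction energy of -21.3 kcal/mol between the two distorted partners at the transition state at B3LYP-D3(BJ)/def2-SVP in the gas phase.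

How high is the climb, then? The calculation gives a barrier of 5.6 kcal/mol at ωB97M-V/def2-TZVP//B3LYP-D3(BJ)/def2-SVP in the gas phase, in electronic energy, above the complex of the two partners. The step ends with a -61.2 kcal/mol reaction energy at ωB97M-V/def2-TZVP//B3LYP-D3(BJ)/def2-SVP in the gas phase, in electronic energy, between the minima at the two ends of the path.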